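Let us start where the forecaster started. It saw the two structures, the bonds that change, the level of theory and the medium, and it saw no number from the calculation: no energy, no distance, nothing else computed. You get the same view now: `COc1cccc(/[CH:6]=[CH:7]\[CH2:8][O:1][C:4]#[N:9])c1>>COc1cccc([C@@H:6]([CH:7]=[CH2:8])[N:9]=[C:4]=[O:1])c1`. As drawn, from left to right, this step is a [3,3]-sigmatropic rearrangement of an allylic cyanate or thiocyanate to an isocyanate or isothiocyanate.

Read the left side with me. A benzene ring with a methoxy group carries C6, C6 is double-bonded to C7, C7 is joined to the methylene carbon C8, C8 is bonded to O1, and O1 is bonded to C4, which carries N9 as a cyano group. Now the right side: N9 is bonded to C6, which still carries the ring, C7 and C8 share the double bond, and N9, C4 and O1 make up the isocyanate group. Which bonds have to change? O1-C8 breaks and N9-C6 forms. In the same step C7-C6 drops to a single bond and N9-C4 drops from a triple to a double bond, while C8-C7 and C4-O1 each rise to a double bond. Count the reacting atoms O1, C4, N9, C6, C7 and C8: they form a ring of six atoms at the transition state.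

What can you reason from that alone? The forecaster pictured one concerted shift with both partial bonds long. The forecaster reasoned that the aryl ring on C6 would stabilize any positive charge building there as the oxygen leaves, and that this would lower the barrier. The forecaster argued that the isocyanate should be much more stable than the cyanate. So strongly downhill a shift should have its transition state close to the reactant. O1-C8 should be stretched, and N9-C6 should be only beginning to form. The forecaster guessed a figure for the barrier and one for each of the two lengths; it expected N9-C6 to stand longer than O1-C8 and the transition state to be early.

Let us turn to the calculation, and to the height of the step. Unless something else is named, barriers are counted from the reactant at its lowest located minimum and given in free energy (low modes after Grimme, 1 atm), in the gas phase, at ωB97M-V/def2-TZVP//B3LYP-D3(BJ)/def2-SVP. The climb comes out as a barrier of 20.0 kcal/mol in free energy (low modes after Grimme, 1 atm) above the reactant at its lowest located minimum at ωB97M-V/def2-TZVP//B3LYP-D3(BJ)/def2-SVP in the gas phase. The blind forecast of 22.0 kcal/mol for the barrier in free energy (low modes after Grimme, 1 atm) above the reactant at its lowest located minimum at ωB97M-V/def2-TZVP//B3LYP-D3(BJ)/def2-SVP in the gas phase was 2.0 kcal/mol too high, which counts as a hit. Across the whole step the calculation has a reaction energy that comes to -24.8 kcal/mol in free energy (low modes after Grimme, 1 atm) between the reactant and the product, each at its lowest located minimum at ωB97M-V/def2-TZVP//B3LYP-D3(BJ)/def2-SVP in the gas phase.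

Is there one saddle point between the two ends? The optimised structure has a single imaginary frequency of 250i cm-1, and the path has a single stage.

Now the geometry of that saddle point, starting with the bond that breaks. The stretch runs from O1-C8 at 1.47 Å at the reactant end of the path to O1-C8 at 2.05 Å at the transition state. The forecast of 2.00 Å for O1-C8 was 0.05 Å too short, which counts as a hit. What about the bond that forms? You can set N9-C6 at 1.45 Å at the product end of the path beside N9-C6 at 2.56 Å at the transition state. The forecast of 2.30 Å for N9-C6 was 0.26 Å too short.

How far along is each bond? By bond order is meant the Wiberg bond order in the IAO basis, by charge the IAO charge, at B3LYP-D3(BJ)/def2-SVP. The two bonds in play carry a bond order of 0.14 for N9-C6 at the transition state and a bond order of 0.33 for O1-C8. On the side of the cyano group you find a bond order of 1.51 for C4-O1 and a bond order of 2.40 for N9-C4. Along the carbon chain you find a bond order of 1.42 for C8-C7 and a bond order of 1.50 for C7-C6. O1-C8 stands at 62% of its change in bond order, and N9-C6 stands at 14% of its change in bond order.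

Now the motion across the saddle point. Of the stretching of the two forming and breaking bonds in the imaginary mode, O1-C8 makes up 66%. And the sequence? Along the path N9-C6 lags behind O1-C8. Where does that leave the saddle point as a whole? The two forming and breaking bonds have made 38% of their change in bond order on average at the transition state, with a synchronicity of 0.37 at the transition state. The blind forecast that the transition state would be early holds: the transition state is early.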